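Start with what the drawing shows. In `[H]/[C-:7]=[C:2](\[O:1]C)[NH+:9](C)C` the carbon C2 carries three things: a methoxy group through O1, a protonated dimethylamino group through N9, and a double bond to C7. N9 bears the formal positive charge and holds the hydrogen H9. C7 bears the formal negative charge and one hydrogen of its own. The acidic hydrogen and the oxygen that can take it are both in groups on the same carbon, joined through N9 and C2.

The products are methanol, `C[OH:1]`, and the amino alkyne `[CH:7]#[C:2][N:9](C)C`. To get there, H9 has to leave nitrogen and land on oxygen: N9-H9 breaks and O1-H9 forms. The methoxy group has to depart from carbon, which means that C2-O1 breaks. What stays behind closes up, and C2-C7 rises to a triple bond. At the saddle point the atoms N9, H9, O1 and C2 form a ring of four, while C7 lies outside that ring.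

The saddle point and the minima on either side of it were optimised at B3LYP-D3(BJ)/def2-SVP, and the remaining levels are single points on those structures. A chemist reading one barrier in a paper wants to know what that number is tied to. How high is the climb for this loss of methanol? How does the number differ once the same structures are evaluated at another level?

A word on conventions comes before any energy: barriers are counted from the minimum at the reactant end of the path; unless something else is named they are given in electronic energy, in the gas phase, at B3LYP-D3(BJ)/def2-SVP.

The shifts come next, beginning with the level that keeps the basis set of the geometry. For this step, going from B3LYP-D3(BJ)/def2-SVP to B3LYP/def2-SVP//B3LYP-D3(BJ)/def2-SVP, in electronic energy in the gas phase, moves the barrier, counted from the minimum at the reactant end of the path, by 0.4 kcal/mol, which counts as about the same. The other level is a different one in name throughout, and here going from B3LYP-D3(BJ)/def2-SVP to ωB97M-V/def2-TZVP//B3LYP-D3(BJ)/def2-SVP, in electronic energy in the gas phase, raises the barrier, counted from the minimum at the reactant end of the path, by 4.4 kcal/mol.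

Now the barriers themselves, in the same order of levels. At the geometry's own level the calculation finds a barrier of 23.2 kcal/mol in electronic energy above the minimum at the reactant end of the path at B3LYP-D3(BJ)/def2-SVP in the gas phase. The single point that comes next has a barrier of 22.8 kcal/mol in electronic energy above the minimum at the reactant end of the path at B3LYP/def2-SVP//B3LYP-D3(BJ)/def2-SVP in the gas phase. The remaining single point yields a barrier of 27.7 kcal/mol in electronic energy above the minimum at the reactant end of the path at ωB97M-V/def2-TZVP//B3LYP-D3(BJ)/def2-SVP in the gas phase.

The reaction energies belong to a separate question: where do methanol and the alkyne end up relative to the starting zwitterion? For the geometry's own level the answer is a reaction energy of -28.6 kcal/mol in electronic energy between the minima at the two ends of the path at B3LYP-D3(BJ)/def2-SVP in the gas phase. Next in the order stands a reaction energy of -30.7 kcal/mol in electronic energy between the minima at the two ends of the path at B3LYP/def2-SVP//B3LYP-D3(BJ)/def2-SVP in the gas phase. The list closes with a reaction energy of -27.3 kcal/mol in electronic energy between the minima at the two ends of the path at ωB97M-V/def2-TZVP//B3LYP-D3(BJ)/def2-SVP in the gas phase.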